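The groups on the reacting atoms can be read from the labelled structures, `C[C:7](C#N)=[N+:6]=[N-:1].FC(F)(F)[N:4]=[CH2:5]>>C[C@:7]1(C#N)[N:6]=[N:1][N:4](C(F)(F)F)[CH2:5]1`. The step drawn here, read from left to right, is a 1,3-dipolar cycloaddition of a diazo compound to an imine. The diazo compound offers a chain of three reacting atoms: C7, N6 and N1. C7 is the carbon end of this chain, and it carries a methyl group and a cyano group, the cyano carbon being bonded directly to C7. N6, the central nitrogen, bears no substituent and is drawn with a formal positive charge. N1, the terminal nitrogen, also bears no substituent and is drawn with a formal negative charge. The imine offers two reacting atoms, C5 and N4, joined by a double bond. C5 is a methylene end, bearing two hydrogens. N4 carries the trifluoromethyl group, attached through its carbon.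

Two bonds form in this step, and each joins an end of the chain to an end of the imine. C7-C5 forms between the two carbons, and N1-N4 forms between the two nitrogens. C7-N6 drops to a single bond, and C5-N4 drops to a single bond. The methyl and cyano groups remain on C7, and the trifluoromethyl group remains on N4.

What is new in the product is a five-membered ring of three nitrogens and two carbons, drawn free of formal charges, with its one double bond between N6 and N1. N4 now bears three single bonds, to N1, to C5 and to the trifluoromethyl group. C7 now bears four different neighbours and is drawn as a stereocentre of one configuration.

B3LYP-D3(BJ)/def2-SVP for energies, geometries and harmonic frequencies alike, ideal gases at 298.15 K and 1 atm each; in this class two molecules meet at the saddle point, and barriers count from the separated molecules. A Gibbs free energy of activation adds to the electronic barrier the changes in zero-point energy, thermal enthalpy and, times minus the temperature, entropy. The barrier goes from 10.1 kcal/mol in electronic energy to 24.8 kcal/mol in free energy: by +14.7 kcal/mol. Two molecules become one unit at the saddle point, so free motion turns into vibration: the entropy term alone comes to +14.3 kcal/mol. Four in five of 54 counted reactions of the class show a correction from +13.8 kcal/mol to +15.8 kcal/mol, median +14.7 kcal/mol; here it lies inside that range. Among these reactions a correction of +14.7 kcal/mol brought the electronic barrier to the one in free energy, within a margin of 1.1 kcal/mol, in at least four cases in five. 10.1 kcal/mol plus 14.7 kcal/mol makes 24.8 kcal/mol; computed: 24.8 kcal/mol; the gap, 0.0 kcal/mol, lies inside the margin.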